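When this hydroxymethyl amide splits in two, which bonds change, and what becomes of its barrier?

Start with the groups as drawn in `C[C:1](=O)[NH:7][CH2:8]O>>[H]/[N:7]=[CH:8]\O.C[CH:1]=O`: C1 is a carbonyl carbon that carries a methyl group and is bonded to N7; N7 bears one hydrogen and links C1 to C8; C8 carries a hydroxyl group and two hydrogens, one of them H8. Sorted by what happens to the bonds, this step stands with steps that start from one molecule, from two public data sets, recomputed at one level, in which likewise a carbon-hydrogen bond forms, a carbon-hydrogen bond breaks, a carbon-nitrogen bond breaks and a carbon-nitrogen single bond becomes a double bond. For the class it counts which bonds change and which of them share an atom, nothing else in the molecule; no member has more than 10 non-hydrogen atoms.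

The reactant is one molecule, an amide whose nitrogen carries a hydroxymethyl group. The hydrogen H8 passes from C8 to C1: the C8-H8 bond breaks and the C1-H8 bond forms. The N7-C1 bond breaks as well, and that separates the molecule into two. C8-N7 rises to a double bond. At the saddle point the reacting atoms C1, N7, C8 and H8 form a ring of four atoms. One product is the aldehyde `C[CH:1]=O`, where C1 now bears the former H8, the methyl group and the carbonyl oxygen. The other is `[H]/[N:7]=[CH:8]\O`, where N7 now bears one hydrogen and C8 bears one hydrogen and the hydroxyl group.

Both barriers count from the minimum at the reactant end of the path, at B3LYP-D3(BJ)/def2-SVP in the gas phase, with geometries and harmonic frequencies of that level; in this class one molecule passes through the saddle point. The energy that vibrations keep at absolute zero, the zero-point energy, differs between starting point and saddle point: that difference is added to the electronic barrier. With zero-point energy the barrier of this step reads 79.1 kcal/mol, in electronic energy 83.3 kcal/mol: they differ by the correction, -4.2 kcal/mol. The class is counted over 83 steps: their median correction is -4.1 kcal/mol, and four in five of them fall between -5.1 kcal/mol and -3.6 kcal/mol; the step told here lies inside that range. On a further step of the class take 4.1 kcal/mol off the electronic barrier and keep a margin of 1.0 kcal/mol: that held in at least four of five counted steps. 83.3 kcal/mol less 4.1 kcal/mol leaves 79.2 kcal/mol; computed: 79.1 kcal/mol; the gap, 0.1 kcal/mol, lies inside the margin.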